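`N#Cc1cccc(/[C:8](=[CH:9]/[CH:5]=[CH2:2])[CH:1]=[CH2:3])c1>>N#Cc1cccc([C:8]2=[CH:1][CH2:3][CH2:2][CH:5]=[CH:9]2)c1`

`C[Si](C)(C)C/[C:8](=[CH:9]/[CH:5]=[CH2:2])[CH:1]=[CH2:3]>>C[Si](C)(C)C[C:8]1=[CH:1][CH2:3][CH2:2][CH:5]=[CH:9]1`

The two reactions drawn here belong to one class: read from left to right, each is a 6 pi electrocyclic ring closure.

In the 3-cyanophenyl member and the (trimethylsilyl)methyl member alike, the reactant holds the same open chain of six carbons, a conjugated triene running C3, C1, C8, C9, C5, C2, with methylene ends at C3 and C2. These two ends join: C2-C3 forms as the one new bond, and the drawing shows no bond breaking. In the same step C1-C3, C9-C8 and C2-C5 drop to single bonds, while C8-C1 and C5-C9 rise to double bonds. The one group that differs stands on C8, an inner carbon of the chain. C8 is neither end of the new bond; it is bonded to C1, which carries C3, and both chain bonds at C8 change order. In the 3-cyanophenyl member, C8 carries a benzene ring with a cyano group meta to the point of attachment. In the (trimethylsilyl)methyl member, C8 carries a methylene carbon bonded to a silicon atom with three methyl groups. Each product is a cyclohexadiene, and the group stays on C8, now a ring atom of the double bond to C1.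

The barriers are given in electronic energy, all of them at B3LYP-D3(BJ)/def2-SVP; a gap is called only where it is larger than 1.0 kcal/mol; the two barriers have the same kind of zero: the reactant at its lowest located minimum; the energies in both media rest on the geometries optimised in the gas phase. For the 3-cyanophenyl member the barrier in the gas phase is 26.6 kcal/mol, for the (trimethylsilyl)methyl member it is 28.1 kcal/mol; the 3-cyanophenyl member's is the lower by 1.5 kcal/mol. In a conductor-like polarizable continuum model of acetonitrile, the 3-cyanophenyl member has a barrier of 26.6 kcal/mol and the (trimethylsilyl)methyl member one of 28.5 kcal/mol; between the two lies a gap of 1.9 kcal/mol, the 3-cyanophenyl member being the lower. Between the gas phase and the conductor-like model of acetonitrile the two barriers move by 0.0 kcal/mol (the 3-cyanophenyl member) and +0.4 kcal/mol (the (trimethylsilyl)methyl member): the gap (the (trimethylsilyl)methyl member's barrier less the 3-cyanophenyl member's) goes from +1.5 kcal/mol to +1.9 kcal/mol and so moves by 0.4 kcal/mol. Across 108 counted pairs of 88 reactions in this class, the same change of medium moves a barrier by 0.2 kcal/mol in the median and a pair's gap by 0.2 kcal/mol, sizes without sign; eight of ten gaps move by 0.5 kcal/mol or less; where the gap is called in the gas phase, in 74 pairs, the order holds in the conductor-like model of acetonitrile in 67, turns in none and is too close to call in 7; the count takes in this pair too. If a further pair of this class is in question, the gap in the conductor-like model of acetonitrile is usually found within 0.5 kcal/mol of the gap in the gas phase; a barrier's own median move, 0.2 kcal/mol, does not exceed a gap's 0.2 kcal/mol; how true the continuum model is lies outside these numbers. With 0.4 kcal/mol, the move of this pair's gap lies within the allowance of 0.5 kcal/mol; the 3-cyanophenyl member has the lower barrier in the gas phase and in the conductor-like model of acetonitrile alike: the order holds.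

How often such an estimate holds was counted on some computed cases of the class; for further cases it may hold less often.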